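Start with what hangs on the atoms that react in this step: `O=c1o[cH:3][c:1](-c2ccccc2)[cH:7][cH:9]1.CS[C:4]#[CH:6]>>CS[C:4]1=[CH:6][C@@H:3]2OC(=O)[C@H:9]1[CH:7]=[C:1]2c1ccccc1`. The step drawn here, read from left to right, is a Diels-Alder reaction of a 2-pyrone with an alkyne.

What does the left-hand molecule carry, then? The pyrone is a six-membered ring of five carbons and one oxygen, and one of those carbons is a carbonyl carbon. Walk round the ring from the ring oxygen. C3 comes next: it bears one hydrogen and is bonded to that oxygen. C1 bears the phenyl group. C7 bears one hydrogen. C9 bears one hydrogen too, and it is bonded to the carbonyl carbon, which closes the ring back to the oxygen. You see that the two ring atoms that take up new bonds, C3 and C9, stand on either side of the ester link, and that the phenyl group sits on C1, right beside C3.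

And the alkyne? It is a small molecule with two different ends. C4 bears a methylthio group, attached through its sulfur. C6 is the terminal carbon and bears one hydrogen.

Which atom meets which? As drawn, C4, the carbon with the sulfur, joins C9, the ring carbon beside the carbonyl carbon. C6, the carbon with the hydrogen, joins C3, the ring carbon beside the ring oxygen. Two bonds form: C9-C4 and C3-C6. C4-C6 drops to a double bond. In the old ring, C9-C7 drops to a single bond, C1-C3 drops to a single bond, and C7-C1 rises to a double bond.

What becomes of the ester link? Nothing leaves in this step. The ring oxygen stays on C3 and the carbonyl carbon stays on C9, so the link now stands as a bridge between those two atoms. A new ring closes through C9, C4, C6, C3, C1 and C7. In the product the methylthio group sits on the double bond at C4, and the phenyl group sits on the double bond at C1.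

Energies are electronic, at B3LYP-D3(BJ)/def2-SVP in the gas phase, counted from the complex of the two partners; how far a bond has come means the share made of its change in Wiberg bond order between the path's two ends. 21.8 kcal/mol is the barrier, -33.9 kcal/mol the reaction energy. The saddle point has C9-C4 at 3.24 Å (bond order 0.09) and C3-C6 at 1.87 Å (bond order 0.52). 30%: so far, on the mean, the two forming bonds have come at the saddle point; over 157 steps of the class, computed alike, the median is 33%, and the middle eight tenths run from 31% to 35%: this step lies at the lower edge of that span, within a point of its end. These steps split at their median reaction energy, -31.9 kcal/mol: the more downhill half has its saddle points at a median of 32%, the other half at 34%: in this class the bonds have come less far at the saddle points of the more downhill steps; this step is of the more downhill half. Three classes computed alike, in the order of their median reaction energies, each with that median and with the median of how far the bonds have come at its saddle points: 126 steps of the kind a 1,3-dipolar cycloaddition of an azomethine ylide to an alkyne: -67.5 kcal/mol, 21%; this step's own class, 157 steps: -31.9 kcal/mol, 33%; 146 steps of the kind a 1,3-silyl shift of an allylsilane: +4.1 kcal/mol, 51%. In this step's class the bonds have come within 2 points of the class's median in eight of ten or more of the steps: so much to allow for on a next step of the class; less far the more downhill that next step is.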